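`CC(=O)[CH:6]=[N+:1]=[N-:8].CCOC(=O)C[C:9]#[CH:4]`

The ring to watch has five atoms, C6, N1, N8, C9 and C4, and the reaction as drawn is `CC(=O)[CH:6]=[N+:1]=[N-:8].CCOC(=O)C[C:9]#[CH:4]>>CCOC(=O)C[C:9]1=[CH:4][C@@H:6](C(C)=O)[N:1]=[N:8]1`. As drawn, from left to right, this step is a 1,3-dipolar cycloaddition of a diazo compound to an alkyne. Partner A is `CC(=O)[CH:6]=[N+:1]=[N-:8]`, which bears N1, C6 and N8, and partner B is `[CH:4]#[C:9]CC(=O)OCC`, which bears C4 and C9.

Reading the drawing, two new bonds close the ring: C6-C4 forms and N8-C9 forms. C6-N1 drops to a single bond. The triple bond C4-C9 ends up as a double bond in the ring. In partner A, N1 carries a formal plus charge and N8 a formal minus charge; the product has neither. C6 carries one hydrogen and the carbonyl group, C4 carries one hydrogen, and C9 carries a methylene group that connects to the ester group.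

Do the two new bonds grow in one move, or does an intermediate lie on the way? How far has each come at the transition state? Which partner hands over electrons? How high is the climb, and where does the step end?

By bond order is meant the Wiberg bond order in the IAO basis, by charge the IAO charge, at B3LYP-D3(BJ)/def2-SVP. The optimised structure of the transition state has 2.19 Å for C6-C4 and 2.27 Å for N8-C9 at the transition state. In the finished ring the calculation has C6-C4 at 1.49 Å at the product end of the path and N8-C9 at 1.43 Å. How far have the two new bonds come in terms of bonding? The bond order of C6-C4 at the transition state, 0.33, and that of N8-C9, 0.28, are about the same, and on average the two forming bonds stand at 28% of their change in bond order at the transition state. The bonds already present in the starting molecules stand at a bond order of 1.26 for C6-N1, a bond order of 2.53 for C4-C9 and a bond order of 2.28 for N1-N8. Along the path, the path runs in one stage. The transition state carries a synchronicity of 0.88 at the transition state. This is an early transition state.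

As for the flow of electrons, partner A has given up 0.05 e of charge at the transition state, and partner B has taken up 0.05 e of charge at the transition state.

Now the climb. Unless something else is named, barriers are counted from the separated molecules and given in electronic energy with zero-point energy, in the gas phase, at ωB97X-D/def2-SVP//B3LYP-D3(BJ)/def2-SVP. The calculation gives a barrier of 15.7 kcal/mol at ωB97X-D/def2-SVP//B3LYP-D3(BJ)/def2-SVP in the gas phase, in electronic energy with zero-point energy, above the separated molecules. What does it cost to bend each partner into shape, and what comes back once they touch? The electronic distortion energy of partner A at B3LYP-D3(BJ)/def2-SVP in the gas phase, 21.6 kcal/mol, is larger than that of partner B, 9.4 kcal/mol. The 21.6 kcal/mol of electronic energy to distort partner A, the 9.4 kcal/mol of electronic energy to distort partner B and the electronic interaction energy of -19.8 kcal/mol between them add up to the barrier of 11.2 kcal/mol in electronic energy above the separated molecules at B3LYP-D3(BJ)/def2-SVP in the gas phase.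

Where does the step end? The ring product comes out with a -51.5 kcal/mol reaction energy at ωB97X-D/def2-SVP//B3LYP-D3(BJ)/def2-SVP in the gas phase, in electronic energy with zero-point energy, between the separate, relaxed molecules of the two sides.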